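The question is which bonds change between which named atoms in the step `C[CH:3](C)[C:9](C)(C)[NH:4][CH3:2]>>C[C-:9](C)[NH+:4]=[CH2:2].C[CH2:3]C`, and what barrier that step carries. Steps of two public data sets, computed anew, with the same pattern of forming, breaking and order-changing bonds between the same elements make up its class.

Read off the structures, the reactant `[CH3:2][NH:4][C:9](C)(C)[CH:3](C)C` is a neutral, open-chain secondary amine. Its nitrogen, N4, bears one hydrogen, a methyl group whose carbon is C2, and the quaternary carbon C9. Besides N4, C9 holds two methyl groups and C3. C3 is the methine carbon of an isopropyl group: it bears two methyl groups, one hydrogen and C9. H2 is one of the three hydrogens on C2. The atoms that react therefore lie along a short chain: C3 on C9, C9 on N4, N4 on C2, and H2 on C2. C3 and H2 are not bonded in the reactant, and N4 stands between C9 and C2.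

Comparing the two sides as drawn, two bonds break and one forms. C9-C3 breaks, which cuts the isopropyl group away from the amine. C2-H2 breaks, and C3-H2 forms in the same step, so H2 ends up on the carbon that has lost its bond to C9. The isopropyl group and H2 leave as propane, `C[CH2:3]C`, in which C3 bears the former H2 in the place of C9. The other product, `[CH2:2]=[NH+:4][C-:9](C)C`, is neutral overall and carries two formal charges. What is new in it is a double bond from N4 to the methylene end C2, a positive formal charge on N4, which keeps its hydrogen, and a negative formal charge on C9, which keeps its two methyl groups.

Geometries from B3LYP-D3(BJ)/def2-SVP; on them electronic energies in the gas phase, barriers from the minimum at the reactant end of the path. This step's barrier reads 79.3 kcal/mol at M06-2X/def2-TZVP and 79.8 kcal/mol at ωB97M-V/def2-TZVP, a move by +0.5 kcal/mol. In its class, 79 steps computed alike, the same change comes to +0.4 kcal/mol in the median and to between -0.1 kcal/mol and +0.8 kcal/mol in eight of ten: this step lies inside that span. A small median move, +0.4 kcal/mol: what counts on a next step of this class computed alike is the allowance, 0.5 kcal/mol around the barrier at M06-2X/def2-TZVP with the median added: it held in eight of ten or more of these steps. For this step too the sum came within the allowance: 79.7 kcal/mol, 0.1 kcal/mol from its barrier at ωB97M-V/def2-TZVP; with nothing added the two barriers lie 0.5 kcal/mol apart; this step is one of the 79 steps counted.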